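`Br[C:3]([CH:4]=[CH2:9])=[CH2:7].c1ccc(CC[CH:5]=[O:8])cc1`

The diene carries a bromine on C3, an inner carbon that is double-bonded to the methylene end C7 and singly bonded to C4. C4 bears one hydrogen and is double-bonded to the other methylene end, C9. The aldehyde has its carbonyl carbon C5 double-bonded to O8, and C5 bears one hydrogen and a two-carbon chain that ends in a phenyl ring. The labelled reaction is `Br[C:3]([CH:4]=[CH2:9])=[CH2:7].c1ccc(CC[CH:5]=[O:8])cc1>>Br[C:3]1=[CH:4][CH2:9][C@H:5](CCc2ccccc2)[O:8][CH2:7]1`. As drawn, from left to right, this step is a hetero-Diels-Alder reaction of a diene with a heterodienophile. Two bonds form, C9-C5 and C7-O8, and they close a six-membered ring that contains O8. C4-C3 rises to a double bond. C5-O8, C3-C7 and C9-C4 each drops to a single bond.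

From these structures the bromine would neither strongly activate nor strongly deactivate the diene. The forecaster reasoned that the aldehyde would be a poor two-atom partner with no Lewis acid present and no strong donor on the diene. That should make the climb a hard one. For the overall energy, the forecaster reasoned that two pi bonds would be traded for two sigma bonds. The forecaster expected a smaller gain than in an all-carbon cycloaddition, since the carbon-oxygen pi bond of an aldehyde should be relatively strong. The step should still run downhill.

Unless the sentence names something else, read every energy as electronic energy at ωB97M-V/def2-TZVP on geometries from B3LYP-D3(BJ)/def2-SVP in the gas phase and every barrier as measured from the separated molecules. The calculation gives a barrier of 27.5 kcal/mol at ωB97M-V/def2-TZVP//B3LYP-D3(BJ)/def2-SVP in the gas phase, in electronic energy, above the separated molecules. The blind forecast of 27.0 kcal/mol for the barrier in electronic energy above the separated molecules at ωB97M-V/def2-TZVP//B3LYP-D3(BJ)/def2-SVP in the gas phase was 0.5 kcal/mol too low, which counts as a hit.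

A second starting point lies at the reactant end of the path, where the two molecules sit as a complex. From that minimum the same saddle point carries a barrier of 31.5 kcal/mol at ωB97M-V/def2-TZVP//B3LYP-D3(BJ)/def2-SVP in the gas phase, in electronic energy, above the complex of the two partners. Counted from the complex of the two partners the barrier in electronic energy at B3LYP-D3(BJ)/def2-SVP in the gas phase is 5.0 kcal/mol higher than counted from the separated molecules. The depth of the complex is no sharp number here: in a double-zeta basis close partners borrow each other's basis functions, and that lowers both the complex and the transition state by a few kcal/mol against the separated molecules.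

The next thing to vary is the method applied to fixed structures. Keeping the structures of the saddle point and of the minima on both sides as B3LYP-D3(BJ)/def2-SVP gave them, the barrier in electronic energy above the separated molecules in the gas phase is 21.8 kcal/mol at B3LYP-D3(BJ)/def2-SVP, 23.8 kcal/mol at M06-2X/6-31G(d), 20.1 kcal/mol at PBE0-D3(BJ)/def2-SVP and 27.5 kcal/mol at ωB97M-V/def2-TZVP. Read as a shift, in electronic energy in the gas phase, the change from B3LYP-D3(BJ)/def2-SVP to M06-2X/6-31G(d)//B3LYP-D3(BJ)/def2-SVP raises the barrier, counted from the separated molecules, by 2.0 kcal/mol. In the same way, in electronic energy in the gas phase, the change from B3LYP-D3(BJ)/def2-SVP to PBE0-D3(BJ)/def2-SVP//B3LYP-D3(BJ)/def2-SVP lowers the barrier, counted from the separated molecules, by 1.7 kcal/mol.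

The continuum models come last, with the polar medium taken up ahead of the nonpolar one. Going from the gas phase to a conductor-like polarizable continuum model of acetonitrile at B3LYP-D3(BJ)/def2-SVP, in electronic energy, raises the barrier, counted from the separated molecules, by 1.8 kcal/mol. Likewise, going from the gas phase to the SMD (solvation model based on density) continuum model of acetonitrile at B3LYP-D3(BJ)/def2-SVP, in electronic energy, raises the barrier, counted from the separated molecules, by 1.4 kcal/mol. Going from the gas phase to a conductor-like polarizable continuum model of toluene at B3LYP-D3(BJ)/def2-SVP, in electronic energy, moves the barrier, counted from the separated molecules, by 1.0 kcal/mol: the two values count as about the same. Likewise, going from the gas phase to the SMD (solvation model based on density) continuum model of toluene at B3LYP-D3(BJ)/def2-SVP, in electronic energy, moves the barrier, counted from the separated molecules, by 0.9 kcal/mol: the two values count as about the same.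

What remains is where the step leads. The path ends with a -23.7 kcal/mol reaction energy at ωB97M-V/def2-TZVP//B3LYP-D3(BJ)/def2-SVP in the gas phase, in electronic energy, between the minima at the two ends of the path. The geometry's own method gives a -22.6 kcal/mol reaction energy at B3LYP-D3(BJ)/def2-SVP in the gas phase, in electronic energy, between the minima at the two ends of the path. The calculation also arrives at a -29.7 kcal/mol reaction energy at ωB97M-V/def2-TZVP//B3LYP-D3(BJ)/def2-SVP in the gas phase, in electronic energy, between the separate, relaxed molecules of the two sides. On the energy of the whole step, the blind forecast of -20.0 kcal/mol for the reaction energy in electronic energy between the separate, relaxed molecules of the two sides at ωB97M-V/def2-TZVP//B3LYP-D3(BJ)/def2-SVP in the gas phase was 9.7 kcal/mol too high.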